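`C[Se@@:9](=[O:5])[CH2:7]/[CH:6]=[CH:3]/c1ccccc1Cl>>C[Se:9][O:5][C@H:3](c1ccccc1Cl)[CH:6]=[CH2:7]`

`C[Se@@:9](=[O:5])[CH2:7]/[CH:6]=[CH:3]/c1ccco1>>C[Se:9][O:5][C@H:3](c1ccco1)[CH:6]=[CH2:7]`

The two reactions shown share their class: either one, taken from left to right as drawn, is a [2,3]-sigmatropic rearrangement of an allylic sulfoxide or selenoxide (the Mislow-Evans type).

In both reactions the same atoms carry the change: Se9, which bears a methyl group, O5, and the three carbons C7, C6 and C3. On the left-hand side of the 2-chlorophenyl member and of the 2-furyl member stands an allyl selenoxide: O5 is double-bonded to Se9, Se9 holds the methylene carbon C7, C7 is joined to C6, and C6 is double-bonded to C3. On the right-hand side of each, the selenium with its methyl group is attached through O5 to C3, and C3 also carries a vinyl end made up of C6 and C7. The right-hand side has the new bond C3-O5, which the left-hand side lacks. The bond C7-Se9 is lost. C3-C6 drops to a single bond, C6-C7 rises to a double bond, and Se9-O5 drops to a single bond. The one group changed is the ring on C3: a 2-chlorophenyl group in the 2-chlorophenyl member, a 2-furyl group in the 2-furyl member. On the left-hand side it sits on C3, one end of the carbon-carbon double bond. On the right-hand side it sits on C3, the carbon bearing O5. In both members and on both sides it stands on an atom whose bonds change.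

The same structures, optimised at B3LYP-D3(BJ)/def2-SVP, are used for both kinds of energy, and the harmonic frequencies come from that level; right-hand side less left-hand side, taken between the reactant and the product, each at its lowest located minimum: that is either member's reaction energy; two reaction energies within 1.0 kcal/mol of each other are too close to call; otherwise the more negative one is named as the lower; neither the level nor the medium changes: each number is a reaction energy at B3LYP-D3(BJ)/def2-SVP in the gas phase; each free energy is that of ideal gases at 1 atm and 298.15 K. The reaction energies in electronic energy are -15.9 kcal/mol (the 2-chlorophenyl member) and -9.5 kcal/mol (the 2-furyl member): a difference of 6.4 kcal/mol, and the 2-chlorophenyl member lies lower. The 2-chlorophenyl member's reaction energy in free energy amounts to -15.5 kcal/mol, the 2-furyl member's to -10.1 kcal/mol; the two differ by 5.4 kcal/mol, with the 2-chlorophenyl member the lower. On paper, the 2-furyl member's reaction forwards and the 2-chlorophenyl member's backwards add up to an exchange, whose energy is the 2-furyl member's reaction energy less the 2-chlorophenyl member's. The 2-chlorophenyl member's reaction energy shifts by +0.4 kcal/mol between electronic energy and free energy; the 2-furyl member's shifts by -0.6 kcal/mol; with its sign, the difference is +6.4 kcal/mol before and +5.4 kcal/mol after the change, 1.0 kcal/mol apart. For this class the count runs over 66 pairs, which draw on 59 reactions: one reaction energy shifts by 0.5 kcal/mol and a pair's difference by 0.5 kcal/mol (median sizes); in eight pairs out of ten the difference changes by 0.9 kcal/mol at most; of 39 pairs with a lower member in electronic energy, that member is still the lower in free energy in 33, the other one in none, and the call is too close in 6; this pair was itself counted for the class. For a pair of the class that was not counted, the difference in free energy can be put equal to the one in electronic energy, a rule that is off by 0.9 kcal/mol or less eight times out of ten; in 33 of the 39 ranked pairs the lower member stays the same; single reaction energies are shifted no more than differences in this class: 0.5 kcal/mol against 0.5 kcal/mol in the median; what is measured is the change of the kind of energy, not the error of the harmonic treatment. This pair's own difference changes by 1.0 kcal/mol between the two settings, outside the rule's 0.9 kcal/mol; the 2-chlorophenyl member stays the lower member, in electronic energy and in free energy.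

How often such an estimate holds was counted on some computed cases of the class; for further cases it may hold less often.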